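How high is the barrier in this step, and how long is the forming bond at the saddle point?

Let us begin with what the forecaster could see, and what it could not. It had the drawn structures and the list of bonds that change. It had no calculated energy and no calculated length. Here is the reaction it looked at, with the reacting atoms labelled: `c1cc(cnc1)/C(=C/CCC[CH:8][C:9]1CCC[CH:5]=1)c1ccccc1.S(=O)(=O)(c1ccccc1)[CH:7]=[CH2:2]>>C1C[C:9](=[CH:5]C1)[C@@H:8]([CH2:2][CH:7]S(c1ccccc1)(=O)=O)CCC/C=C(\c1ccccc1)c1cccnc1`

What happens here is an attack of a carbon radical on an alkene that carries an acceptor group.

Read the drawing slowly. One bond forms, C8-C2, joining the radical carbon C8 of the substrate to the terminal carbon C2 of the phenyl vinyl sulfone. In the product the radical carbon is drawn as C7, beside the sulfonyl group. As drawn, C2-C7 falls to a single bond. C8-C9 is drawn single and C9-C5 double on both sides of the arrow. The long chain, with its alkene carrying a phenyl group and a pyridine ring, is drawn unchanged on both sides too.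

Now follow the forecaster's thinking. The forecaster pictured an allyl radical spread over C8, C9 and C5. It reasoned that this radical would be fairly nucleophilic. It thought the sulfonyl group would polarise the alkene and lower its acceptor orbital, and it expected polar effects to help at the saddle point. The forecaster argued that forming the bond would sacrifice the stabilisation of the allyl unit. It expected the new radical on C7 to be much less delocalised, and it reasoned that this should raise the barrier above that of a simple alkyl radical adding to the same alkene. The forecaster assumed a small extra cost from the chain on C8. The forecaster concluded with one figure for the barrier. For C8-C2 at the transition state, the forecaster thought of stabilised carbon radicals adding to activated alkenes, and it guessed a separation from such cases.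

With those two figures set down, we can turn to the calculation.

The scale is gas-phase electronic energy, from the complex of both partners. The source of both energies and geometries is a neural network potential, OrbMol v2.

So, to your question of height: the calculation arrives at a 14.5 kcal/mol barrier. The blind guess of 12.0 kcal/mol for the barrier lies 2.5 kcal/mol under the calculated value. The barrier counts from one arrangement and conformer of the partners, and a lower one is not ruled out.

For the step as a whole there is a reaction energy of -6.9 kcal/mol, between the two end minima.

Your second question needs the geometry, and it helps to take the neighbouring bonds along with the new one. For those three bonds the calculation gives a C2-C7 distance of 1.32 Å in the path's first minimum, C8-C9 at 1.38 Å at the path's start and C9-C5 at 1.38 Å at the path's start. The opposite picture has a C2-C7 length of 1.48 Å at the product end, C8-C9 at 1.51 Å at the product end and C9-C5 at 1.33 Å at the product end. Its new bond appears as C8-C2 at 1.56 Å at the path's end.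

Between those two pictures stands the saddle point, with C2-C7 of length 1.37 Å in the transition state, C8-C9 at 1.44 Å in the transition state and C9-C5 at 1.35 Å at the transition state. The forming bond itself shows a C8-C2 length of 2.13 Å at the transition state. The forecast of 2.27 Å for C8-C2 is 0.14 Å longer than the calculated value. The potential approximates ωB97M-V/def2-TZVPD.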